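How high is the barrier for the one step we have on the board? Here it is, as drawn: `FC(c1c[n:5]ccc1SC/C(=N\O)c1cc(Cl)sc1Cl)(F)F.C[CH2:7][Br:4]>>C(=N\O)(/c1c(sc(c1)Cl)Cl)CSc1c(C(F)(F)F)c[n+:5]([CH2:7]C)cc1.[Br-:4]`. The change drawn is a halide displacement at carbon by the ring nitrogen of a pyridine-type ring.

Let us read the drawing. On the left, N5 sits in a six-membered ring and has no bond to the ethyl carbon C7. On the right, N5 bears the ethyl group and a formal positive charge, and Br4 stands alone as bromide. Two bonds change: N5-C7 forms and C7-Br4 breaks.

What sits on or next to the reacting atoms? C7 is a methylene carbon that carries a methyl group and Br4. The two ring carbons bonded to N5 each carry a hydrogen. The trifluoromethyl group stands on the next ring carbon along one side, and its neighbour, opposite N5, bears the sulfur. From that sulfur hangs the chain with the oxime and the chlorinated thiophene ring.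

We can put the two outer pictures on the board. The bond that breaks has C7-Br4 of length 1.96 Å at the path's reactant end, and the new bond shows N5-C7 of length 1.49 Å at the end of the path. Now the saddle point: what shape do N5, C7 and Br4 take up there? The optimised structure has N5-C7 of length 1.93 Å and C7-Br4 at 2.57 Å at the transition state, with an angle N5-C7-Br4 of 163° at the transition state.

GFN2-xTB yielded both the charges and the Wiberg bond orders. How far has each bond changed in that picture? The calculation finds N5-C7 with a bond order of 0.40 at the saddle point and C7-Br4 with a bond order of 0.46. And which partner gives electrons to the other? The substrate has given up charge at the transition state, and the bromoethane has taken up charge at the saddle point.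

That brings us back to our opening question. A neural network potential named OrbMol v2 provided energies and structures. Barriers start from the complex of the two partners, as gas-phase electronic energy, save where noted. For our step, the calculation arrives at a barrier of 35.1 kcal/mol. One initial conformer lies behind the barrier. The potential approximates ωB97M-V with def2-TZVPD.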